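All four paths start from the same two molecules, the cyclic dipole `C1CC[CH:7]=[N+:5]([O-:6])C1` and the alkene `C/[CH:3]=[CH:4]\CC#N`. In the dipole, C7 carries a double bond to the positively charged N5, N5 also carries the negatively charged O6, and the ring around C7 and N5 has six members. In the alkene, C3 bears a methyl group, C4 bears a methylene with a cyano group on it, and these two groups stand cis across the C3-C4 double bond. Drawn out for one of the four paths, the change is `C1CC[CH:7]=[N+:5]([O-:6])C1.C/[CH:3]=[CH:4]\CC#N>>C[C@H:3]1[C@@H:7]2CCCC[N:5]2[O:6][C@H:4]1CC#N`. Every path makes two new bonds in the same step, each joining an end of the dipole to an alkene carbon. C7-N5 drops to a single bond, and C3-C4 drops to a single bond. The formal charges on N5 and O6 are gone in the products. A new five-membered ring of C3, C4, O6, N5 and C7 now stands fused to the old six-membered ring, and C3, C4 and C7 each end up with four different groups.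

The fork has two parts. One part is which alkene carbon goes to which end of the dipole. On the paths named methyl-bearing carbon at carbon, C7-C3 and O6-C4 form, and the products are `C[C@@H:3]1[C@H:4](CC#N)[O:6][N:5]2CCCC[C@@H:7]12` (exo) and `C[C@H:3]1[C@@H:4](CC#N)[O:6][N:5]2CCCC[C@@H:7]12` (endo). On the paths named methyl-bearing carbon at oxygen, C7-C4 and O6-C3 form, and the products are `C[C@@H]1ON2CCCC[C@H]2[C@@H]1CC#N` (exo) and `C[C@@H]1ON2CCCC[C@@H]2[C@@H]1CC#N` (endo). The other part is the name exo or endo, counted on the methyl group. The two products of one orientation have the same connections and differ in the arrangement at their ring carbons. How far have the new bonds come at each transition state? How high is each barrier, and does it go with the orientation or with the name?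

Bond orders are Wiberg bond orders in the IAO basis, at B3LYP-D3(BJ)/def2-SVP. Start with the reaction as drawn. C7-C3 has covered 41% of the way to its product bond order at the transition state of the exo methyl-bearing carbon at carbon path, and O6-C4 has covered 36% of the way to its product bond order. Its endo counterpart makes the same two new bonds: C7-C3 has covered 48% of the way to its product bond order at the transition state of the endo methyl-bearing carbon at carbon path, and O6-C4 has covered 44% of the way to its product bond order. Now swap the ends of the alkene. On the exo path of this pair, C7-C4 has covered 39% of the way to its product bond order at the transition state of the exo methyl-bearing carbon at oxygen path, and O6-C3 has covered 38% of the way to its product bond order. On the endo path of this pair, C7-C4 has covered 42% of the way to its product bond order at the transition state of the endo methyl-bearing carbon at oxygen path, and O6-C3 has covered 42% of the way to its product bond order.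

Now the energy needed to reach those four points. Unless something else is named, barriers are counted from the separated molecules and given in electronic energy, in the gas phase, at ωB97M-V/def2-TZVP//B3LYP-D3(BJ)/def2-SVP. In the calculation, the four paths stand in rising order of the barrier in electronic energy above the separated molecules at ωB97M-V/def2-TZVP//B3LYP-D3(BJ)/def2-SVP in the gas phase: the exo methyl-bearing carbon at oxygen path, 7.1 kcal/mol, and the exo methyl-bearing carbon at carbon path, 7.2 kcal/mol, about the same; the endo methyl-bearing carbon at oxygen path, 11.6 kcal/mol; the endo methyl-bearing carbon at carbon path, 14.0 kcal/mol. Looking at the two exo paths, the barrier in electronic energy above the separated molecules at ωB97M-V/def2-TZVP//B3LYP-D3(BJ)/def2-SVP in the gas phase of the exo methyl-bearing carbon at carbon path and that of the exo methyl-bearing carbon at oxygen path lie 0.1 kcal/mol apart, which counts as about the same. The exo methyl-bearing carbon at oxygen path and the exo methyl-bearing carbon at carbon path lie too close to name a winner. Within the swapped pair, the barrier in electronic energy above the separated molecules at ωB97M-V/def2-TZVP//B3LYP-D3(BJ)/def2-SVP in the gas phase of the exo methyl-bearing carbon at oxygen path lies 4.5 kcal/mol below that of the endo methyl-bearing carbon at oxygen path. The series as a whole spans a range of 6.9 kcal/mol between the lowest and the highest value of the barrier in electronic energy above the separated molecules at ωB97M-V/def2-TZVP//B3LYP-D3(BJ)/def2-SVP in the gas phase in the series.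

What sets the four transition states apart? Take the balance between the two new bonds. C7-C4 and O6-C3 are about equally far along at the transition state of the exo methyl-bearing carbon at oxygen path, and O6-C3 and C7-C4 are about equally far along at the transition state of the endo methyl-bearing carbon at oxygen path. In the remaining endo case, C7-C3 and O6-C4 are about equally far along at the transition state of the endo methyl-bearing carbon at carbon path. Each path also carries a synchronicity figure. The paths with C3 bonded to C7 show a synchronicity of 0.94 at the transition state of the exo methyl-bearing carbon at carbon path and a synchronicity of 0.96 at the transition state of the endo methyl-bearing carbon at carbon path. The paths with C3 bonded to O6 show a synchronicity of 0.99 at the transition state of the exo methyl-bearing carbon at oxygen path and a synchronicity of 1.00 at the transition state of the endo methyl-bearing carbon at oxygen path.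

Where does each transition state sit along its path? The two forming bonds have made 39% of their change in bond order on average at the transition state of the exo methyl-bearing carbon at oxygen path, and the transition state of the exo methyl-bearing carbon at oxygen path is early. The two forming bonds have made 38% of their change in bond order on average at the transition state of the exo methyl-bearing carbon at carbon path, and the transition state of the exo methyl-bearing carbon at carbon path is early. The two forming bonds have made 42% of their change in bond order on average at the transition state of the endo methyl-bearing carbon at oxygen path, and the transition state of the endo methyl-bearing carbon at oxygen path is central. The two forming bonds have made 46% of their change in bond order on average at the transition state of the endo methyl-bearing carbon at carbon path, and the transition state of the endo methyl-bearing carbon at carbon path is central.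

What do the products come to in the calculation? The reaction as drawn shows a reaction energy of -38.2 kcal/mol in electronic energy between the separate, relaxed molecules of the two sides at ωB97M-V/def2-TZVP//B3LYP-D3(BJ)/def2-SVP in the gas phase on the exo methyl-bearing carbon at carbon path. Its endo counterpart shows a reaction energy of -35.8 kcal/mol in electronic energy between the separate, relaxed molecules of the two sides at ωB97M-V/def2-TZVP//B3LYP-D3(BJ)/def2-SVP in the gas phase on the endo methyl-bearing carbon at carbon path. The exo path of the swapped pair shows a reaction energy of -36.9 kcal/mol in electronic energy between the separate, relaxed molecules of the two sides at ωB97M-V/def2-TZVP//B3LYP-D3(BJ)/def2-SVP in the gas phase on the exo methyl-bearing carbon at oxygen path. The endo path of that pair shows a reaction energy of -37.5 kcal/mol in electronic energy between the separate, relaxed molecules of the two sides at ωB97M-V/def2-TZVP//B3LYP-D3(BJ)/def2-SVP in the gas phase on the endo methyl-bearing carbon at oxygen path.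

A second set of barriers comes from the calculation that gave the structures. The reaction as drawn has a 2.1 kcal/mol barrier in electronic energy above the separated molecules at B3LYP-D3(BJ)/def2-SVP in the gas phase on the exo methyl-bearing carbon at carbon path. Its endo counterpart has an 8.0 kcal/mol barrier in electronic energy above the separated molecules at B3LYP-D3(BJ)/def2-SVP in the gas phase on the endo methyl-bearing carbon at carbon path. The exo path of the swapped pair has a 2.0 kcal/mol barrier in electronic energy above the separated molecules at B3LYP-D3(BJ)/def2-SVP in the gas phase on the exo methyl-bearing carbon at oxygen path. The endo path of that pair has a 5.2 kcal/mol barrier in electronic energy above the separated molecules at B3LYP-D3(BJ)/def2-SVP in the gas phase on the endo methyl-bearing carbon at oxygen path.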